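Here is the step as drawn: `o1c(ccc1)-c1cc(C)c[c:3]c1N(C(c1nc[nH]c1C(Nc1ccc(cc1)F)=O)=O)C[CH:6]=[CH2:8]>>C(=O)(c1[nH]cnc1C(=O)N1C[CH:6][CH2:8][c:3]2c1c(cc(C)c2)-c1ccco1)Nc1ccc(F)cc1`. C3 is a ring carbon that carries the radical site, and its neighbour in the ring carries a nitrogen. The other ring neighbour of that nitrogen-bearing carbon holds the furan ring. The nitrogen itself has two groups on it: a carbonyl group joined to the imidazole ring, and the allyl chain. In that chain C6 is the inner alkene carbon, with one hydrogen, and C8 is the methylene end, with two hydrogens and no other substituent. In kind, the step is a closure of a six-membered ring by an aryl radical onto an allyl group.

One new bond forms, C8-C3, and nothing is drawn as breaking. C8-C6 turns into a single bond, and in the product the radical site sits on C6.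

How close do C8 and C3 stand at the saddle point, and how much of the double bond between C8 and C6 has given way there? The transition state has C8-C3 measuring 2.32 Å at the transition state, alongside C8-C6 measuring 1.35 Å at the saddle point. For comparison, the reactant has C8-C6 of length 1.32 Å at the start of the path. The product has C8-C6 at 1.49 Å at the product end, and it has a C8-C3 length of 1.51 Å at the product end of the path.

How high is the barrier to this ring closure, and where does the step finish in energy? Barriers count from the minimum at the start of the path, in gas-phase electronic energy. OrbMol v2 (a neural network potential) yielded both geometries and energies. The calculation arrives at a barrier that comes to 4.9 kcal/mol. For the step as a whole there is a reaction energy that comes to -38.7 kcal/mol from start to end of the path. The path began from one initial conformer. The potential was fitted to ωB97M-V in def2-TZVPD.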